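`[Cl:8][C:4][Cl:9].CCOC(=O)[CH:5]=[C:3](C)C`

Start with C4-C5 and C4-C3, the two bonds you have to make, and read them off the step as drawn: `[Cl:8][C:4][Cl:9].CCOC(=O)[CH:5]=[C:3](C)C>>CCOC(=O)[C@H:5]1[C@@:4]([Cl:8])([Cl:9])[C:3]1(C)C`. The step drawn here, read from left to right, is an addition of a singlet carbene to an alkene (cyclopropanation). What stands on the left? The first molecule, `[Cl:8][C:4][Cl:9]`, is dichlorocarbene, whose carbon C4 has two bonds and carries no formal charge. The second, `CCOC(=O)[CH:5]=[C:3](C)C`, is an ethyl ester whose carbon-carbon double bond runs between C5 and C3. What sits at those two atoms? On C5 you find the ester group and one hydrogen; on C3 you find two methyl groups. And on the right? You have a single molecule, `CCOC(=O)[C@@H]1C(C)(C)C1(Cl)Cl`, a cyclopropane ring built from C3, C4 and C5. Which bonds are new? C4-C5 forms and C4-C3 forms, and both start from the same carbon, which now has four bonds. What is gone? No pair of atoms comes apart in the drawing, and C5-C3 drops to a single bond. Look at the product's structure and you will see one stereo mark, at C5, the ring carbon bearing the ester group. Energies, geometries and harmonic frequencies alike come from B3LYP-D3(BJ)/def2-SVP, gas phase; throughout this class two molecules become one; both reaction energies are taken between the separate, relaxed molecules of the two sides, the reactant side's energy being taken off the product side's. The correction of this step is +3.9 kcal/mol: its reaction energy is -66.7 kcal/mol in electronic energy and -62.8 kcal/mol with zero-point energy. Every vibration keeps some energy even at absolute zero, its zero-point energy; where two molecules join, part of their translation and rotation turns into new vibrations, which add to the product side's zero-point energy. Whatever the class, over 22,029 computed steps in which two molecules become one, the largest with 28 non-hydrogen atoms, the correction has a median of +4.5 kcal/mol, and four in five lie between +3.4 kcal/mol and +5.6 kcal/mol; so a step of no known class is estimated by its electronic reaction energy plus 4.5 kcal/mol, with 1.1 kcal/mol as the margin. That margin comes from the classes counted, most of them cycloadditions, and holds less often outside them. Among 134 counted steps of this class the median correction is +4.0 kcal/mol; +3.6 kcal/mol to +4.3 kcal/mol holds four in five; the step told here stands inside that range. To estimate the reaction energy with zero-point energy of a further step of this class, add 4.0 kcal/mol to its electronic reaction energy and allow 0.4 kcal/mol (how far that range reaches from its median); both margins are on the correction between the two kinds of energy, neither on the level's own error. On this step, by the count of molecules alone, -66.7 kcal/mol plus 4.5 kcal/mol gives -62.2 kcal/mol, 0.6 kcal/mol from the computed -62.8 kcal/mol: inside the count's margin of 1.1 kcal/mol. The class's rule on this step: -66.7 kcal/mol plus 4.0 kcal/mol gives -62.7 kcal/mol, 0.1 kcal/mol from the computed -62.8 kcal/mol, inside the class's margin of 0.4 kcal/mol; on this step the class's rule is the closer of the two.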